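`COC(=O)c1ccc(-c2cn[c:5]([N:2]=[N+:7]=[N-:3])[n:8]c2)cc1`

On the pyrimidine ring of this molecule, C5 carries an azide chain, and the ring nitrogen N8 sits directly next to C5. The chain runs from N2 on C5 through the central N7 to the terminal N3; as drawn, N7 bears a formal positive charge and N3 a formal negative one. The ring carbon opposite C5 carries a benzene ring, and that benzene ring bears a methyl ester group opposite its link to the pyrimidine. With the reacting atoms labelled, the step reads `COC(=O)c1ccc(-c2cn[c:5]([N:2]=[N+:7]=[N-:3])[n:8]c2)cc1>>COC(=O)c1ccc(-c2cn[c:5]3[n:2][n:7][n:3][n:8]3c2)cc1`.

The step drawn here, read from left to right, is an azide-tetrazole ring closure.

One bond has to form, N8-N3, and the drawing shows none that breaks. The product carries a fused five-membered ring, and the formal charges of the azide are gone from it. C5-N2 gains double-bond character in the same step.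

What might be anticipated from these structures alone? The forecaster reasoned that the lone pair on N8 would attack the terminal N3. It judged that the main cost would be bending the linear azide and losing its delocalisation before the new ring could offer any stabilisation. It reasoned that the electron-poor pyrimidine ring would lower the nucleophilicity of N8 and raise the barrier somewhat. The aryl group carrying the ester should withdraw further density and nudge the barrier up a little more. At the transition state, N8 and N3 were expected to be still well separated yet clearly interacting.

How far have the changes come at that point? The optimised structure has a single imaginary frequency of 310i cm-1, and the path runs in one stage. Along the new link, the transition state shows an N8-N3 distance of 1.93 Å at the transition state, against an N8-N3 distance of 1.35 Å at the product end of the path. As to the separation of the two atoms, the blind forecast of 1.95 Å for N8-N3 at the transition state was 0.02 Å too long, which counts as a hit.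

For the electronic side of the same structure, bond orders are Wiberg bond orders in the IAO basis and charges are IAO charges, at B3LYP-D3(BJ)/def2-SVP. The calculation assigns a bond order of 0.48 for N8-N3 at the transition state, beside a bond order of 1.22 for C5-N2 and a bond order of 2.07 for N7-N3. N8-N3 has covered 39% of the way to its product bond order, and the transition state is early.

The energies remain to be considered, and what follows is enthalpy at ωB97M-V/def2-TZVP on geometries from B3LYP-D3(BJ)/def2-SVP in the gas phase wherever nothing else is named, with each barrier counted from the minimum at the reactant end of the path. The climb to the transition state comes out as a 22.9 kcal/mol barrier in enthalpy above the minimum at the reactant end of the path at ωB97M-V/def2-TZVP//B3LYP-D3(BJ)/def2-SVP in the gas phase. The blind forecast of 23.0 kcal/mol for the barrier in enthalpy above the minimum at the reactant end of the path at ωB97M-V/def2-TZVP//B3LYP-D3(BJ)/def2-SVP in the gas phase was 0.1 kcal/mol too high, which counts as a hit. The path ends with a 1.3 kcal/mol reaction energy in enthalpy between the minima at the two ends of the path at ωB97M-V/def2-TZVP//B3LYP-D3(BJ)/def2-SVP in the gas phase.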